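Bonds to make and break, read off the drawing `N#Cc1cccc(/[CH:5]=[CH:2]/[CH2:4][B:1](Cl)Cl)c1>>N#Cc1cccc([C@H:5]([CH:2]=[CH2:4])[B:1](Cl)Cl)c1`: B1-C5 forms and B1-C4 breaks, with the boron moving from one end of a three-carbon chain to the other. The starting material is one molecule, and the drawing shows no second reagent. Its boron, B1, carries two chlorine atoms and is attached to C4, a methylene carbon. C4 is joined to C2, which bears one hydrogen and is linked to C5 by a double bond drawn trans. C5 bears one hydrogen and a benzene ring, and that ring carries a cyano group at the meta position with respect to C5. As the boron changes carbons, the chain has to rearrange its bonding: C2-C5 drops to a single bond and C4-C2 rises to a double bond. What is new in the product is a vinyl group, made of C2 and C4, attached to C5, with C4 as its methylene end and free of boron. C5 is now a stereocentre, bearing boron, the vinyl group, the ring and its hydrogen.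

A card (a summary in numbers, counted over reactions of one class) of this reaction's class rests on 32 reactions that we have computed ourselves; each is, as drawn, a 1,3-borotropic shift of an allylboron compound; without exception they start from an allyldichloroborane with an (E) group on the far end carbon of the allyl part. At ωB97M-V/def2-TZVP//B3LYP-D3(BJ)/def2-SVP in the gas phase, all energies are electronic; a barrier counts from the minimum at the reactant end of the path. Eight of ten barriers of the card lie between 21.0 kcal/mol and 25.6 kcal/mol; the median is 22.5 kcal/mol. With each member left out in turn, the median of the others misses its barrier by 1.3 kcal/mol on the mean and comes within two kcal/mol for 84% of them. For this reaction, left out of the count, the card says 22.5 kcal/mol. Calculated, this reaction's barrier is 22.7 kcal/mol. That lies inside the span of the card's middle eight tenths. Estimate and calculation lie 0.2 kcal/mol apart, the estimate too low; on the mean the card errs by 1.3 kcal/mol, so this miss is the smaller. At the saddle point, for B1-C5 the card's middle eight tenths run from 1.73 Å to 1.77 Å, the card's estimate is 1.75 Å, the calculated length 1.76 Å; for B1-C4 the card's middle eight tenths run from 1.85 Å to 1.92 Å, the card's estimate is 1.89 Å, the calculated length 1.89 Å.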